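Look at what sits at the reacting atoms of this step: `C1CC1[C:8]([CH:6]=[CH2:5])=[O:3].C1C[CH:4]=[CH:9]1>>C1CC1[C:8]1=[CH:6][CH2:5][C@H:9]2CC[C@H:4]2[O:3]1`. The step drawn here, read from left to right, is a hetero-Diels-Alder reaction of a heterodiene with an alkene.

What is the heterodiene? It is `[CH2:5]=[CH:6][C:8](=[O:3])C1CC1`, a ketone whose four-atom chain runs from the carbonyl oxygen O3 through the carbonyl carbon C8 and C6 to the methylene end C5. A cyclopropyl ring sits on C8, and C6 bears one hydrogen. And the alkene? It is `[CH:4]1=[CH:9]CC1`, cyclobutene, whose double bond joins C4 and C9. Each of these two carbons bears one hydrogen and one methylene of the four-membered ring.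

What stands on the right? It is `[CH:6]1=[C:8](C2CC2)[O:3][C@@H:4]2CC[C@@H:9]2[CH2:5]1`, a single molecule in which a six-membered ring of O3, C8, C6, C5, C9 and C4 is fused to the four-membered ring along C9-C4. Which bonds are new? Two form: C5-C9 joins the methylene end to the alkene, and O3-C4 joins the oxygen to the alkene's other carbon. What is gone? Three double bonds: C8-O3 drops to a single bond, C5-C6 drops to a single bond, and C9-C4 drops to a single bond. C6-C8 rises to a double bond. C5 ends as a ring methylene, and C9 and C4 end as stereocentres.

Everything here is at B3LYP-D3(BJ)/def2-SVP in the gas phase, the geometries and harmonic frequencies too; the class is one in which two molecules become one; for both reaction energies the reactant side's energy is taken off the product side's: a difference between the separate, relaxed molecules of the two sides; free energies are for ideal gases at 298.15 K, each species at 1 atm. A correction of +18.3 kcal/mol leads from this step's reaction energy of -34.6 kcal/mol in electronic energy to -16.3 kcal/mol in free energy. Two molecules end as one, so free motion has turned into vibration: the entropy term alone comes to +14.4 kcal/mol; beside the entropy term stands +3.9 kcal/mol of zero-point energy and thermal enthalpy. Taking every class together, over 22,021 computed steps in which two molecules become one, none larger than 28 non-hydrogen atoms, the median correction is +18.1 kcal/mol, four in five from +16.1 kcal/mol to +19.7 kcal/mol; without a class to go by, the estimate is the electronic reaction energy plus 18.1 kcal/mol, give or take 2.0 kcal/mol. That margin comes from the classes counted, most of them cycloadditions, and does not hold for every class: many steps that join two molecules add only about 15 kcal/mol. Set apart as this class, 174 counted steps show a median correction of +19.1 kcal/mol, with +18.3 kcal/mol to +19.8 kcal/mol for four in five; the step told here stands at the lower end of that range. With the class known, add 19.1 kcal/mol to a further step's electronic reaction energy to get the one in free energy, with a margin of 0.8 kcal/mol (how far that range reaches from its median); neither margin says how accurate a reaction energy is at this level: each measures the spread of the correction. The coarser rule, worked on this step, gives -16.5 kcal/mol where the calculation has -16.3 kcal/mol: 0.2 kcal/mol apart, inside the coarser rule's margin of 2.0 kcal/mol. The class's rule yields -34.6 kcal/mol plus 19.1 kcal/mol, that is -15.5 kcal/mol, and leaves 0.8 kcal/mol to the computed -16.3 kcal/mol: inside the class's margin of 0.8 kcal/mol; of the two the rule by the count of molecules lands nearer.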